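The ring in which the bonds change has five atoms, and the step as drawn names them: `COC(=O)[C:1](C)=[N+:3]=[N-:6].CC(=O)OC[C:8]#[C:7]C>>COC(=O)[C@:1]1(C)[N:3]=[N:6][C:7](C)=[C:8]1COC(C)=O`. As drawn, from left to right, this step is a 1,3-dipolar cycloaddition of a diazo compound to an alkyne. C1, N3 and N6 come from the diazo compound, C7 and C8 from the alkyne. C1 carries a methyl group and the ester group, C7 carries a methyl group, and C8 carries the methylene that leads to the acetate. Two bonds form, C1-C8 and N6-C7, while C1-N3 drops to a single bond and C7-C8 drops from a triple to a double bond.

Before anyone quotes a barrier for this step, what has to be known? Which kind of energy is meant, from which starting point is it counted, and at which level of theory? How far does the number move when one of these is changed?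

The convention has to come ahead of any figure: unless the sentence names something else, read every energy as electronic energy at ωB97M-V/def2-TZVP on geometries from B3LYP-D3(BJ)/def2-SVP in the gas phase and every barrier as measured from the separated molecules. On those terms the step faces a barrier that comes to 16.0 kcal/mol above the separated molecules, in electronic energy at ωB97M-V/def2-TZVP//B3LYP-D3(BJ)/def2-SVP in the gas phase.

A sceptic now asks about the starting point. The two partners also form a complex at the reactant end of the path, and that minimum is a zero of its own. The same saddle point also carries a barrier that comes to 23.9 kcal/mol above the complex of the two partners, in electronic energy at ωB97M-V/def2-TZVP//B3LYP-D3(BJ)/def2-SVP in the gas phase. How far apart do the two zeros lie on the level of the geometries? Counted from the complex of the two partners the barrier in electronic energy at B3LYP-D3(BJ)/def2-SVP in the gas phase is 11.5 kcal/mol higher than counted from the separated molecules. One caution: in a basis of this size each partner borrows the other's basis functions once the two are close, which lowers the complex and the transition state by a few kcal/mol against the separated molecules (basis-set superposition).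

Next comes a separate question. Suppose the structures stay untouched and only the method behind the energy changes: what becomes of the number? Level after level on the same structures (the saddle point and the minima on both sides, from B3LYP-D3(BJ)/def2-SVP), the barrier in electronic energy above the separated molecules in the gas phase reads 10.8 kcal/mol at B3LYP-D3(BJ)/def2-SVP, 14.4 kcal/mol at M06-2X/6-31G(d), 15.0 kcal/mol at PBE0-D3(BJ)/def2-TZVP, 19.6 kcal/mol at ωB97X-D/def2-TZVP and 16.0 kcal/mol at ωB97M-V/def2-TZVP. Each shift against the level of the geometries deserves its own look. In electronic energy in the gas phase, the change from B3LYP-D3(BJ)/def2-SVP to M06-2X/6-31G(d)//B3LYP-D3(BJ)/def2-SVP raises the barrier, counted from the separated molecules, by 3.6 kcal/mol. The next method tells its own story: in electronic energy in the gas phase, the change from B3LYP-D3(BJ)/def2-SVP to PBE0-D3(BJ)/def2-TZVP//B3LYP-D3(BJ)/def2-SVP raises the barrier, counted from the separated molecules, by 4.2 kcal/mol. The remaining comparison reads differently again: in electronic energy in the gas phase, the change from B3LYP-D3(BJ)/def2-SVP to ωB97X-D/def2-TZVP//B3LYP-D3(BJ)/def2-SVP raises the barrier, counted from the separated molecules, by 8.8 kcal/mol.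

One thing is still untested, the gas phase itself. What happens once a continuum surrounds the molecules? For the first solvent, two models stand side by side: at B3LYP-D3(BJ)/def2-SVP, in electronic energy, a conductor-like polarizable continuum model of acetonitrile in place of the gas phase raises the barrier, counted from the separated molecules, by 2.8 kcal/mol, and at B3LYP-D3(BJ)/def2-SVP, in electronic energy, the SMD (solvation model based on density) continuum model of acetonitrile in place of the gas phase raises the barrier, counted from the separated molecules, by 2.8 kcal/mol. The second solvent also comes with two models: at B3LYP-D3(BJ)/def2-SVP, in electronic energy, a conductor-like polarizable continuum model of toluene in place of the gas phase raises the barrier, counted from the separated molecules, by 1.6 kcal/mol, and at B3LYP-D3(BJ)/def2-SVP, in electronic energy, the SMD (solvation model based on density) continuum model of toluene in place of the gas phase raises the barrier, counted from the separated molecules, by 2.2 kcal/mol.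

That leaves the question of where the step leads, which is the five-membered ring `COC(=O)[C@]1(C)N=NC(C)=C1COC(C)=O`. The step has a reaction energy that comes to -38.4 kcal/mol between the minima at the two ends of the path, in electronic energy at B3LYP-D3(BJ)/def2-SVP in the gas phase. The path shows a reaction energy that comes to -44.3 kcal/mol between the minima at the two ends of the path, in electronic energy at ωB97M-V/def2-TZVP//B3LYP-D3(BJ)/def2-SVP in the gas phase.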